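Look at the two carbons that carry the change in `C[O:6][CH2:8]/[C:3](C)=N\O>>C[O+:6]=[CH-:8].C/[CH:3]=N/O`. C8 is a methylene carbon: it bears two hydrogens, one of them H8, and it is bonded to the methoxy oxygen O6 on one side and to C3 on the other. C3 bears a methyl group and is doubly bonded to the nitrogen of an oxime group, whose oxygen carries a hydrogen. What is called its class here: steps of two public data sets, computed anew, whose bonds form, break and change in order between the same elements and in the same pattern as this one's.

What do you have on the left? One molecule, `C[O:6][CH2:8]/[C:3](C)=N\O`, with an ether oxygen and an oxime group in the same chain and C8 as the link between them. And on the right? Two molecules, `[CH-]=[O+]C` and `C/C=N/O`.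

Which bonds change? Read them off the labels. H8 leaves C8 and ends on C3: C8-H8 breaks and C3-H8 forms. C8-C3 breaks too, and the one molecule becomes two. O6-C8 rises to a double bond. No bond of the oxime group or of either methyl group stands among the changes. Which atoms make up the ring at the saddle point? C3, C8 and H8 form a three-membered ring there, and O6-C8 lies outside it.

What is new on the right? C3 now bears the former H8 in place of C8, beside its methyl group and its double bond to nitrogen. C8 keeps one hydrogen and its bond to O6; as drawn it carries a formal negative charge, and O6, still bonded to its methyl group, carries a formal positive one.

Geometries from B3LYP-D3(BJ)/def2-SVP; on them electronic energies in the gas phase, barriers from the minimum at the reactant end of the path. The barrier of this step: 90.2 kcal/mol at M06-2X/def2-TZVP; 89.0 kcal/mol at ωB97M-V/def2-TZVP; the move, -1.2 kcal/mol. For that change the class's median is -0.8 kcal/mol over 223 steps computed alike; eight of ten lie between -2.2 kcal/mol and -0.2 kcal/mol; this step lies inside that span. For a next step of this class computed alike: add the class's median to the barrier at M06-2X/def2-TZVP and allow for 1.4 kcal/mol: in eight of ten or more of these steps the sum lay that near the barrier at ωB97M-V/def2-TZVP. For this step too the sum came within the allowance: 89.4 kcal/mol, 0.4 kcal/mol from its barrier at ωB97M-V/def2-TZVP; without the median added the miss is 1.2 kcal/mol; this step is itself among the 223 steps counted.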